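What sits on the reacting atoms, and what has to be known before anything can be said about them? The step as drawn is `c1c[c:9]([N:1]=[N+:5]=[N-:8])[n:6]cc1C1CCCC1>>c1c[c:9]2[n:1][n:5][n:8][n:6]2cc1C1CCCC1`. The azide chain N1, N5, N8 hangs on C9 of a six-membered aromatic ring, and the ring nitrogen N6 is the direct neighbour of C9. A cyclopentyl group sits on the ring carbon para to C9. The step drawn here, read from left to right, is an azide-tetrazole ring closure. N6-N8 is the one new bond. The product carries a five-membered ring fused to the original six-membered ring.

What must be paid to reach that bond? The forecaster reasoned that N6 would be a fairly weak nucleophile and that N8 would be only mildly electrophilic. It expected the bending of the azide to be the main source of the barrier. The forecaster thought that the cyclopentyl group would ease the closure by a small amount. The barrier should lie noticeably above that of a simple addition and well below that of a bond-breaking process. The forecaster expected a downhill reaction, with the new fused ring slightly outweighing what the azide would give up.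

A height means nothing until its terms are fixed. What follows is electronic energy at ωB97M-V/def2-TZVP on geometries from B3LYP-D3(BJ)/def2-SVP in the gas phase wherever nothing else is named, with each barrier counted from the reactant at its lowest located minimum. The calculation places the closure at a 19.8 kcal/mol barrier in electronic energy above the reactant at its lowest located minimum at ωB97M-V/def2-TZVP//B3LYP-D3(BJ)/def2-SVP in the gas phase. The blind forecast of 22.0 kcal/mol for the barrier in electronic energy above the reactant at its lowest located minimum at ωB97M-V/def2-TZVP//B3LYP-D3(BJ)/def2-SVP in the gas phase was 2.2 kcal/mol too high.

Does the count depend on where it starts? Taking the other candidate, the climb comes to a 19.8 kcal/mol barrier in electronic energy above the minimum at the reactant end of the path at ωB97M-V/def2-TZVP//B3LYP-D3(BJ)/def2-SVP in the gas phase.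

And how much of the height belongs to the chosen method? Keeping the structures fixed isolates that question: with the saddle point and the minima on both sides kept as optimised at B3LYP-D3(BJ)/def2-SVP, the barrier in electronic energy above the reactant at its lowest located minimum in the gas phase comes to 20.3 kcal/mol at B3LYP-D3(BJ)/def2-SVP, 18.2 kcal/mol at B3LYP/6-31G(d), 23.3 kcal/mol at M06-2X/def2-TZVP, 21.6 kcal/mol at ωB97X-D/def2-TZVP and 19.8 kcal/mol at ωB97M-V/def2-TZVP. How far does each of three levels stand from the one that made the geometries? Set against B3LYP-D3(BJ)/def2-SVP, B3LYP/6-31G(d)//B3LYP-D3(BJ)/def2-SVP lowers the barrier, counted from the reactant at its lowest located minimum, by 2.1 kcal/mol, both in electronic energy in the gas phase. In the same comparison, set against B3LYP-D3(BJ)/def2-SVP, M06-2X/def2-TZVP//B3LYP-D3(BJ)/def2-SVP raises the barrier, counted from the reactant at its lowest located minimum, by 3.0 kcal/mol, both in electronic energy in the gas phase. Likewise, set against B3LYP-D3(BJ)/def2-SVP, ωB97X-D/def2-TZVP//B3LYP-D3(BJ)/def2-SVP raises the barrier, counted from the reactant at its lowest located minimum, by 1.3 kcal/mol, both in electronic energy in the gas phase.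

One question remains: where does the step lead? The path carries a reaction energy of 0.6 kcal/mol in electronic energy between the minima at the two ends of the path at B3LYP-D3(BJ)/def2-SVP in the gas phase. The closure shows a reaction energy of -5.3 kcal/mol in electronic energy between the minima at the two ends of the path at ωB97M-V/def2-TZVP//B3LYP-D3(BJ)/def2-SVP in the gas phase. The two sides show a reaction energy of -5.3 kcal/mol in electronic energy between the separate, relaxed molecules of the two sides at ωB97M-V/def2-TZVP//B3LYP-D3(BJ)/def2-SVP in the gas phase. The blind forecast of -4.0 kcal/mol for the reaction energy in electronic energy between the separate, relaxed molecules of the two sides at ωB97M-V/def2-TZVP//B3LYP-D3(BJ)/def2-SVP in the gas phase was 1.3 kcal/mol too high, which counts as a hit.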